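`[N-:5]=[N+:3]=[O:4].CC(C)OC(=O)[CH:8]=[CH2:6]`

Let us start with the ring at the saddle point: the reacting atoms O4, N3, N5, C6 and C8 form a ring of five, with the ester carbonyl group s-cis to the reacting C8-C6 double bond. We draw the two molecules side by side, `[N-:5]=[N+:3]=[O:4]` and the acrylate `CC(C)OC(=O)[CH:8]=[CH2:6]`. O4 and N5 are the two ends of the three-atom unit, with N3 between them. C6 is the methylene end of the alkene, and C8 carries the isopropyl ester group.

What has to happen to reach `CC(C)OC(=O)[C@H:8]1[O:4][N:3]=[N:5][CH2:6]1`? O4-C8 forms and N5-C6 forms. C8-C6 drops to a single bond, and so does O4-N3. All of that is read straight off the drawings.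

Now the questions we leave open on the board. How high is the climb to this saddle point? And what does the number become when we keep the optimised structures as they are and only take the energy again at each of the two other levels?

Here we need a convention for our energies: the level is B3LYP-D3(BJ)/def2-SVP in the gas phase and the energies are given in electronic energy, unless something else is named; a barrier is counted from the separated molecules.

We take the levels one after another, beginning with the geometry's own. In the calculation, with the saddle point and the minima on both sides kept as optimised at B3LYP-D3(BJ)/def2-SVP, the barrier in electronic energy above the separated molecules in the gas phase comes to 22.8 kcal/mol at B3LYP-D3(BJ)/def2-SVP, 22.7 kcal/mol at PBE0-D3(BJ)/def2-SVP and 28.1 kcal/mol at ωB97M-V/def2-TZVP.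

Next we ask what lies on the far side of the saddle point, at the ring product. For the geometry's own level we write down a reaction energy of -4.3 kcal/mol in electronic energy between the separate, relaxed molecules of the two sides at B3LYP-D3(BJ)/def2-SVP in the gas phase. The second level in our order yields a reaction energy of -9.2 kcal/mol in electronic energy between the separate, relaxed molecules of the two sides at PBE0-D3(BJ)/def2-SVP//B3LYP-D3(BJ)/def2-SVP in the gas phase. The third has a reaction energy of -8.9 kcal/mol in electronic energy between the separate, relaxed molecules of the two sides at ωB97M-V/def2-TZVP//B3LYP-D3(BJ)/def2-SVP in the gas phase.

Now we come back to the barrier and set each of the two single-point levels against the level of the geometry, in the same order. For the second level, in electronic energy in the gas phase, the change from B3LYP-D3(BJ)/def2-SVP to PBE0-D3(BJ)/def2-SVP//B3LYP-D3(BJ)/def2-SVP moves the barrier, counted from the separated molecules, by 0.1 kcal/mol, which counts as about the same. For the third level, in electronic energy in the gas phase, the change from B3LYP-D3(BJ)/def2-SVP to ωB97M-V/def2-TZVP//B3LYP-D3(BJ)/def2-SVP raises the barrier, counted from the separated molecules, by 5.3 kcal/mol.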